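Here is the step on the board, and I want you to begin with what sits where: `O=[C:3]=[CH:1]/[CH:6]=[C:4](/c1ncco1)[CH:2]=[CH2:5]>>O=[C:3]1[CH2:5][CH:2]=[C:4](c2ncco2)[CH:6]=[CH:1]1`. What do you find on the reacting atoms? Start at C4, in the middle of the open chain. It carries no hydrogen; it carries an oxazole ring instead, joined through the ring carbon that lies between the nitrogen and the oxygen. Its two neighbours in the chain, C6 and C2, each hold one hydrogen. Walk out along one arm, through C6, and you reach C1, again with one hydrogen, and then C3, the ketene carbon, which holds the oxygen and no hydrogen. Walk out along the other arm, through C2, and you reach C5, a methylene end with two hydrogens. So what stands on the two chain ends? On C3 the oxygen, on C5 two hydrogens. The oxazole ring stands on neither of them: in the chain, C4 lies two bonds from C5 and three bonds from C3.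

As drawn, from left to right, this step is a six-electron ring closure of a dienylketene to a cyclohexa-2,4-dienone.

Now count the bonds with me. Which one is new? C3-C5 forms, and it is the one bond that forms. Which one breaks? None does, as drawn. The rest is a shift of double bonds along the chain, and you can read each change off the two structures. C3-C1 drops to a single bond. C6-C4 drops to a single bond. C2-C5 drops to a single bond. C1-C6 rises to a double bond, and so does C4-C2. The chain as drawn has four double bonds between heavy atoms outside the oxazole ring, the carbon-oxygen bond among them; the product has three.

What stays as it was? The carbon-oxygen double bond at C3 is drawn double on both sides, and the oxazole ring stays on C4 and is drawn alike on both sides. The product has a six-membered ring, made up of C3, C5, C2, C4, C6 and C1. In that ring C3 is a ketone carbon with C5 and C1 as its neighbours, C5 still has its two hydrogens, and the oxazole ring stands three bonds from C3 whichever way round you count.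

At B3LYP-D3(BJ)/def2-SVP in the gas phase: electronic energies, counted from the minimum at the reactant end of the path; a bond's progress is the share made of its change in Wiberg bond order between the path's two ends. 6.3 kcal/mol up to the saddle point, -27.9 kcal/mol from end to end of the path. The saddle point in numbers: C3-C5 2.20 Å (bond order 0.28). The forming bond has come 27% of its way at the saddle point; the 94 steps of its class computed alike show a median of 28%, eight of ten between 25% and 29%: this step lies inside that span. Up to a reaction energy of -28.2 kcal/mol, their median, these steps make up the more downhill half, with saddle points at a median of 27%; the other half at 28%: within a point of each other: in this class the two halves do not part; this step is of the less downhill half. The 87 classes computed alike, cut in three by their median reaction energies: in the most downhill third (-107.9 kcal/mol to -31.5 kcal/mol) the classes' saddle points lie at a median of 27%, in the middle third at 39%, in the third at the uphill end (-9.5 kcal/mol to +39.7 kcal/mol) at 51%; this step's class, at -28.2 kcal/mol, is of the middle third; for related steps textbooks know this direction, the more downhill the earlier the saddle point, as the Hammond postulate. Within 3 points of the median of this step's class: there lie eight of ten or more of its steps, and so much a next step of the class has to allow for.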